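For `[F:6][C:5][F:7].CCOC(C)(C)[C:9]#[CH:8]>>CCOC(C)(C)[C:9]1=[CH:8][C@:5]1([F:6])[F:7]`, which bonds are made and broken, and what barrier does the calculation give for the step?

The bonds to be made are C5-C8 and C5-C9, and no bond is drawn as breaking. The step drawn here, read from left to right, is an addition of a singlet carbene to an alkyne (a cyclopropene forms). The carbene centre is C5, a carbon with two bonds only, to the fluorine atoms F6 and F7, and with no hydrogen on it. The alkyne is terminal: C8 is the end carbon and bears one hydrogen, and C9, joined to C8 by the triple bond, bears a carbon that carries two methyl groups and an ethoxy group. Both molecules are neutral, and no formal charge is drawn on any atom. The carbene supplies one atom to the new ring, and the alkyne supplies two. What is new in the product is a three-membered ring of C5, C8 and C9: C5 now has four single bonds, to F6, F7, C8 and C9, and C8-C9 is a double bond in the ring.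

The geometries come from B3LYP-D3(BJ)/def2-SVP; the barriers, electronic energies in the gas phase, count from the separated molecules. This step's barrier is 9.9 kcal/mol at M06-2X/def2-TZVP and 11.9 kcal/mol at ωB97M-V/def2-TZVP: it moves by +2.0 kcal/mol. Its class, 82 steps computed alike, has a median of +1.6 kcal/mol for that change, with eight of ten from +1.0 kcal/mol to +1.9 kcal/mol: this step lies over the upper end of that span. What carries over to a next step computed alike is the barrier at M06-2X/def2-TZVP plus the class's median, with an allowance of 0.6 kcal/mol, as an estimate of the barrier at ωB97M-V/def2-TZVP: the sum lay that near in eight of ten or more of the steps counted. This step's own barriers, 9.9 kcal/mol at M06-2X/def2-TZVP and 11.9 kcal/mol at ωB97M-V/def2-TZVP, differ by 2.0 kcal/mol; once the median is added the distance is 0.4 kcal/mol (the sum: 11.5 kcal/mol): within the allowance; the allowance is the greater distance from the median to an end of the span, so a step past the end nearer the median may still lie within it. This step is one of the 82 steps counted.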